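What does this alpha-oxoketene do with the alkyne, bond by bond, and how high is the barrier of the step?

Start with the groups on the labelled atoms in the drawing: `Clc1cccc([C:2]([CH:1]=[C:4]=[O:9])=[O:7])c1.C[C:8]#[C:3]C>>C[c:8]1[o:7][c:2](-c2cccc(Cl)c2)[cH:1][c:4](=[O:9])[c:3]1C`. In the ketene, `[O:9]=[C:4]=[CH:1][C:2](=[O:7])c1cccc(Cl)c1`, C2 is a ketone carbon: it carries O7 as its carbonyl oxygen and a phenyl ring with a chlorine meta to C2. Next to C2 stands C1, which bears one hydrogen and is double-bonded to C4, and C4 is double-bonded to O9. In the alkyne, `C[C:8]#[C:3]C`, C8 and C3 are joined by a triple bond, and each of them carries one methyl group.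

The step drawn here, read from left to right, is a [4+2] cycloaddition of an alpha-oxoketene with an alkyne to a 4H-pyran-4-one.

The chain O7, C2, C1, C4 of the ketene meets the two alkyne carbons at its two ends. Two bonds form: O7 closes onto C8 in the new bond O7-C8, and C4 takes C3 as a new neighbour in the new bond C4-C3. Inside the chain, O7-C2 drops to a single bond, C2-C1 rises to a double bond, and C1-C4 drops to a single bond. C8-C3, a triple bond in the alkyne, drops to a double bond. The product, `C[c:8]1[o:7][c:2](-c2cccc(Cl)c2)[cH:1][c:4](=[O:9])[c:3]1C`, has a new six-membered ring with one oxygen atom in it. In that ring O7 now bears C2 and C8, C8 and C3 each carry their methyl group, C2 carries the chlorophenyl ring, C1 its hydrogen, and C4 has O9 as a carbonyl oxygen.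

On geometries from B3LYP-D3(BJ)/def2-SVP throughout: electronic energies in the gas phase, with barriers from the separated molecules.

This step's barrier is 13.1 kcal/mol at B3LYP-D3(BJ)/def2-SVP and 16.5 kcal/mol at B3LYP-D3(BJ)/def2-TZVP: it moves by +3.4 kcal/mol.

Of its class 47 steps are computed alike: for them that move has a median of +3.4 kcal/mol, and eight of ten lie between +2.9 kcal/mol and +4.1 kcal/mol: this step lies inside that span.

Add the class's median to a barrier at B3LYP-D3(BJ)/def2-SVP: in eight of ten or more of these steps the sum lay within 0.7 kcal/mol of the barrier at B3LYP-D3(BJ)/def2-TZVP; on a next step of the class allow for as much.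

For this step the sum is 16.5 kcal/mol and the barrier at B3LYP-D3(BJ)/def2-TZVP 16.5 kcal/mol: 0.0 kcal/mol apart, within the allowance.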